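What length does the one breaking bond reach at the top of the path? I write the step down: `C[C@@H:3]1[CH2:2][C:4](CC#N)=[N:9]1>>C/[CH:3]=[N:9]/[C:4](CC#N)=[CH2:2]`. The step drawn here, read from left to right, is a four-electron ring opening of a 1-azetine. I start with the left side. The reactant holds a four-membered ring. Its members are C2, C3, N9 and C4. C2 is a methylene carbon. C3 carries the methyl group. C4 carries the cyanomethyl group and is double-bonded to N9. Now the right side. The ring is gone, and the chain runs from C3 through N9 and C4 to C2. I list the changes. C2-C3 breaks. C2-C4 rises to a double bond. N9-C3 rises to a double bond. C4-N9 drops to a single bond. One bond breaks and none forms. The methyl group stands directly on one end of the breaking bond. The cyanomethyl group stands on C4, next to the other end.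

I go to the breaking bond. The optimised structures have C2-C3 at 1.56 Å at the reactant end of the path and C2-C3 at 2.11 Å at the transition state. That settles the length. I still need the state of all four bonds. Charges are IAO charges and bond orders are Wiberg bond orders in the IAO basis. How far has the breaking bond come? C2-C3 has made 44% of its change in bond order at the transition state. The saddle point has C2-C3 with a bond order of 0.57. Beside it stand C2-C4 with a bond order of 1.33, N9-C3 with a bond order of 1.31 and C4-N9 with a bond order of 1.56. Do the two ends of the breaking bond take on charge? For one end, the calculation has -0.30 e on C2 at the reactant end of the path and -0.36 e on C2 at the transition state. For the other, I find 0.03 e on C3 at the reactant end of the path and 0.07 e on C3 at the transition state. Where does this structure lie between the two ends? The saddle point is central. Does an intermediate interrupt the way? The path runs in one stage.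

Now the energy. Unless something else is named, an energy here is a free energy (low modes after Grimme, 1 M) at B3LYP-D3(BJ)/def2-SVP in the gas phase, and a barrier is counted from the minimum at the reactant end of the path. How high is the climb, and does it shift with functional and basis set? On the geometries optimised at B3LYP-D3(BJ)/def2-SVP, the saddle point's and those of the minima on both sides, the barrier in free energy (low modes after Grimme, 1 M) above the minimum at the reactant end of the path in the gas phase comes to 29.7 kcal/mol at B3LYP-D3(BJ)/def2-SVP, 30.6 kcal/mol at B3LYP-D3(BJ)/6-31G(d), 32.7 kcal/mol at PBE0-D3(BJ)/def2-SVP and 31.4 kcal/mol at PBE0-D3(BJ)/def2-TZVP. Does a continuum around the molecule move it? Going from the gas phase to the SMD (solvation model based on density) continuum model of acetonitrile at B3LYP-D3(BJ)/def2-SVP, in electronic energy, moves the barrier, counted from the reactant at its lowest located minimum, by 0.9 kcal/mol, which counts as about the same. Where does the step end? The path closes with a reaction energy of -9.1 kcal/mol in free energy (low modes after Grimme, 1 M) between the minima at the two ends of the path at B3LYP-D3(BJ)/def2-SVP in the gas phase.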